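`c1ccc([C:3]#[N+:5][CH2-:1])cc1.FC(F)(F)C[C:7]#[CH:6]>>FC(F)(F)C[C:7]1=[CH:6][CH2:1][N:5]=[C:3]1c1ccccc1`

`c1ccc([C:3]#[N+:5][CH2-:1])cc1.c1coc(C[C:7]#[CH:6])n1>>c1ccc([C:3]2=[N:5][CH2:1][CH:6]=[C:7]2Cc2ncco2)cc1`

Read from left to right, both reactions drawn here are of one class: each is a 1,3-dipolar cycloaddition of a nitrile ylide to an alkyne.

The one change: the trifluoromethyl member has a trifluoromethyl group on the methylene carbon of its alkyne, and the oxazol-2-yl member has an oxazol-2-yl group on that methylene. This oxazol-2-yl group is a five-membered ring holding one oxygen and one nitrogen, joined through the carbon that lies between them.

The other partner is the same nitrile ylide in both members. C1 is a methylene end with a formal negative charge, bound to N5, which has a formal positive charge. N5 is triple-bonded to C3, and C3 carries a phenyl ring. Each alkyne is terminal: C6 bears a hydrogen and C7 bears the methylene.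

Reading the drawing, two bonds form, C3-C7 and C1-C6, and nothing breaks. C7-C6 is drawn triple in the alkyne and double in the product. The changed group stands on the methylene attached to C7, one atom removed from that reacting carbon, and on neither C7 nor C6 itself.

Each product is a five-membered ring of four carbons and one nitrogen. Around the ring the atoms run C3, N5, C1, C6, C7, with C3 and N5 drawn double-bonded and C1 a ring methylene. C3 carries the phenyl ring, and C7 carries the methylene with its member's group, outside the ring.

At 1.0 kcal/mol or less a gap counts as too close to call; for either member a barrier is the height above the separated molecules; every barrier below is an electronic energy at B3LYP-D3(BJ)/def2-SVP; the geometries come from the gas phase for both media.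

The barriers in the gas phase are 4.2 kcal/mol for the trifluoromethyl member and 2.3 kcal/mol for the oxazol-2-yl member; between the two lies a gap of 1.9 kcal/mol, the oxazol-2-yl member being the lower.

In a conductor-like polarizable continuum model of toluene, the trifluoromethyl member has a barrier of 5.0 kcal/mol and the oxazol-2-yl member one of 3.4 kcal/mol; the oxazol-2-yl member's is the lower by 1.6 kcal/mol.

With the change of medium the trifluoromethyl member's barrier moves by +0.8 kcal/mol and the oxazol-2-yl member's by +1.1 kcal/mol; with its sign, as the oxazol-2-yl member's barrier less the trifluoromethyl member's, the gap reads -1.9 kcal/mol and then -1.6 kcal/mol: a move of 0.3 kcal/mol.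

For the 242 pairs counted in this class, which 245 reactions make up, 1.0 kcal/mol is the median size of a barrier's move and 0.2 kcal/mol that of a gap's; eight of ten gaps move by 0.5 kcal/mol or less; the order that is called in the gas phase, in 167 pairs, stands in the conductor-like model of toluene in 159, is turned round in none and is too close to call in 8; the class's count takes in this pair too.

Turning to a further pair of the class, what the gap is in the gas phase serves as the estimate in the conductor-like model of toluene, and eight of ten stay within 0.5 kcal/mol of that; a barrier by itself moves by 1.0 kcal/mol in the median, at least twice as far as a gap (0.2 kcal/mol); how true the continuum model is lies outside these numbers.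

This pair's own move of the gap, 0.3 kcal/mol, lies within the 0.5 kcal/mol that covers eight cases of ten; the pair's order holds: the oxazol-2-yl member has the lower barrier in the gas phase and in the conductor-like model of toluene.

How often such an estimate holds was counted on some computed cases of the class; for further cases it may hold less often.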